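`C/[N+:8]([O-:9])=[CH:7]/C1CC1.CC/[CH:2]=[CH:5]/C=O`

C7 carries a cyclopropyl group and is drawn double-bonded to N8, which bears a methyl group, a positive charge and the negatively charged O9. On the other partner, C2 carries an ethyl group and C5 carries the formyl group. The step as drawn: `C/[N+:8]([O-:9])=[CH:7]/C1CC1.CC/[CH:2]=[CH:5]/C=O>>CC[C@@H:2]1[O:9][N:8](C)[C@@H:7](C2CC2)[C@H:5]1C=O`.

The step drawn here, read from left to right, is a 1,3-dipolar cycloaddition of a nitrone to an alkene.

C7-C5 and O9-C2 are the new bonds, C7-N8 drops to a single bond, and C5-C2 drops to a single bond. The product has a five-membered ring. This path is the exo one, with the carbonyl s-trans.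

Before any numbers, here is what the structures suggested to the forecaster. The forecaster reasoned that the aldehyde would lower the barrier by narrowing the gap between the frontier orbitals. It thought the ethyl group on C2 would cost a little. It also judged that the cyclopropyl group would stabilise the nitrone slightly and raise the barrier a touch. For the overall energy, the forecaster reasoned that two pi bonds would trade for two sigma bonds. It thought the nitrone would lose its charge separation. It expected a downhill step tempered by lost conjugation on both partners.

Now the convention for these notes: the level is ωB97M-V/def2-TZVP//B3LYP-D3(BJ)/def2-SVP in the gas phase, the energies are given in electronic energy and a barrier is counted from the separated molecules, unless something else is named. The calculation gives a 10.2 kcal/mol barrier above the separated molecules, in electronic energy at ωB97M-V/def2-TZVP//B3LYP-D3(BJ)/def2-SVP in the gas phase. On the barrier: the blind forecast of 14.0 kcal/mol for the barrier in electronic energy above the separated molecules at ωB97M-V/def2-TZVP//B3LYP-D3(BJ)/def2-SVP in the gas phase came out 3.8 kcal/mol too high.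

Next, the kinds of energy, starting from that bare electronic value. Zero-point energy is the vibrational energy a molecule keeps even in its lowest state. That term brings an 11.7 kcal/mol barrier above the separated molecules, in electronic energy with zero-point energy at ωB97M-V/def2-TZVP//B3LYP-D3(BJ)/def2-SVP in the gas phase. The thermal step to enthalpy brings an 11.0 kcal/mol barrier above the separated molecules, in enthalpy at ωB97M-V/def2-TZVP//B3LYP-D3(BJ)/def2-SVP in the gas phase. Free energy then comes in with a 25.7 kcal/mol barrier above the separated molecules, in free energy (harmonic, 1 atm) at ωB97M-V/def2-TZVP//B3LYP-D3(BJ)/def2-SVP in the gas phase. The treatment of the low modes brings a 25.9 kcal/mol barrier above the separated molecules, in free energy (low modes after Grimme, 1 atm) at ωB97M-V/def2-TZVP//B3LYP-D3(BJ)/def2-SVP in the gas phase. Switching the standard state brings a 23.8 kcal/mol barrier above the separated molecules, in free energy (harmonic, 1 M) at ωB97M-V/def2-TZVP//B3LYP-D3(BJ)/def2-SVP in the gas phase and a 24.0 kcal/mol barrier above the separated molecules, in free energy (low modes after Grimme, 1 M) at ωB97M-V/def2-TZVP//B3LYP-D3(BJ)/def2-SVP in the gas phase.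

Now the same geometries under other levels. One set of structures, the saddle point and the minima on both sides as optimised at B3LYP-D3(BJ)/def2-SVP, gives a barrier in electronic energy above the separated molecules in the gas phase of 5.8 kcal/mol at B3LYP-D3(BJ)/def2-SVP, 11.8 kcal/mol at B3LYP-D3(BJ)/def2-TZVP, 11.2 kcal/mol at M06-2X/def2-TZVP, 9.6 kcal/mol at PBE0-D3(BJ)/def2-TZVP and 10.2 kcal/mol at ωB97M-V/def2-TZVP. Each one has its own shift against the level of the geometry. First, in electronic energy in the gas phase, the change from B3LYP-D3(BJ)/def2-SVP to B3LYP-D3(BJ)/def2-TZVP//B3LYP-D3(BJ)/def2-SVP raises the barrier, counted from the separated molecules, by 6.0 kcal/mol. Then, in electronic energy in the gas phase, the change from B3LYP-D3(BJ)/def2-SVP to M06-2X/def2-TZVP//B3LYP-D3(BJ)/def2-SVP raises the barrier, counted from the separated molecules, by 5.4 kcal/mol. Finally, in electronic energy in the gas phase, the change from B3LYP-D3(BJ)/def2-SVP to PBE0-D3(BJ)/def2-TZVP//B3LYP-D3(BJ)/def2-SVP raises the barrier, counted from the separated molecules, by 3.8 kcal/mol.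

Continuum solvent goes in last. At B3LYP-D3(BJ)/def2-SVP, in electronic energy, a conductor-like polarizable continuum model of acetonitrile in place of the gas phase raises the barrier, counted from the separated molecules, by 3.2 kcal/mol, and at B3LYP-D3(BJ)/def2-SVP, in electronic energy, the SMD (solvation model based on density) continuum model of acetonitrile in place of the gas phase raises the barrier, counted from the separated molecules, by 3.0 kcal/mol. Next, at B3LYP-D3(BJ)/def2-SVP, in electronic energy, a conductor-like polarizable continuum model of toluene in place of the gas phase raises the barrier, counted from the separated molecules, by 1.6 kcal/mol, and at B3LYP-D3(BJ)/def2-SVP, in electronic energy, the SMD (solvation model based on density) continuum model of toluene in place of the gas phase raises the barrier, counted from the separated molecules, by 2.5 kcal/mol.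

Where does the step lead? The step has a reaction energy that comes to -12.4 kcal/mol between the minima at the two ends of the path, in electronic energy at B3LYP-D3(BJ)/def2-SVP in the gas phase. It also has a reaction energy that comes to -20.0 kcal/mol between the minima at the two ends of the path, in electronic energy at ωB97M-V/def2-TZVP//B3LYP-D3(BJ)/def2-SVP in the gas phase. The calculation adds a reaction energy that comes to -29.0 kcal/mol between the separate, relaxed molecules of the two sides, in electronic energy at ωB97M-V/def2-TZVP//B3LYP-D3(BJ)/def2-SVP in the gas phase. The blind forecast of -28.0 kcal/mol for the reaction energy in electronic energy between the separate, relaxed molecules of the two sides at ωB97M-V/def2-TZVP//B3LYP-D3(BJ)/def2-SVP in the gas phase came out 1.0 kcal/mol too high, which counts as a hit.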